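`NO[C:7](N)=[O:9].C[NH:4][NH2:5]`

Six atoms make up the ring at the saddle point, and every bond that changes lies in it: N4, H4, C7, O9, H5 and N5. What has to be known before any energy can mean something? To begin with, what the ring is built from. In `C[NH:4][NH2:5]`, N4 bears the methyl group and H4, while N5 bears H5 and a further hydrogen. In `NO[C:7](N)=[O:9]`, C7 is double-bonded to O9 and also carries an amino group and an oxygen that is linked to a further nitrogen. Read the two sides of the reaction against each other: N4-H4 breaks and H4-C7 forms; N5-H5 breaks and H5-O9 forms. In the same step, N4-N5 rises to a double bond and C7-O9 drops to a single bond. The products are `[H]/N=N/C` and `NOC(N)O`.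

Next, a sceptic asks what stands behind a barrier for this step. The saddle point and the minima on both sides were optimised at B3LYP-D3(BJ)/def2-SVP; each other level is a single point on those geometries. Three questions stay open. What does each other level do to the barrier? How high is the barrier at each level? What is the reaction energy at each level?

The level is B3LYP-D3(BJ)/def2-SVP in the gas phase and the energies are given in electronic energy, unless something else is named; a barrier is counted from the separated molecules.

The size of the shift is the first demand, and here set against B3LYP-D3(BJ)/def2-SVP, M06-2X/def2-TZVP//B3LYP-D3(BJ)/def2-SVP raises the barrier, counted from the separated molecules, by 10.2 kcal/mol, both in electronic energy in the gas phase. The second single-point level needs the same check: set against B3LYP-D3(BJ)/def2-SVP, ωB97M-V/def2-TZVP//B3LYP-D3(BJ)/def2-SVP raises the barrier, counted from the separated molecules, by 11.0 kcal/mol, both in electronic energy in the gas phase.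

A shift names no height. How high, then, does the saddle point stand above the separated `NOC(N)=O` and `CNN`? The optimised structure itself carries a barrier in electronic energy above the separated molecules at B3LYP-D3(BJ)/def2-SVP in the gas phase that comes to 48.8 kcal/mol. The next single point brings a barrier in electronic energy above the separated molecules at M06-2X/def2-TZVP//B3LYP-D3(BJ)/def2-SVP in the gas phase that comes to 59.0 kcal/mol. The last one brings a barrier in electronic energy above the separated molecules at ωB97M-V/def2-TZVP//B3LYP-D3(BJ)/def2-SVP in the gas phase that comes to 59.9 kcal/mol.

One thing remains to be checked: what separates the two sides of the reaction once all four molecules have relaxed? For this step the calculation has a 29.1 kcal/mol reaction energy in electronic energy between the separate, relaxed molecules of the two sides at B3LYP-D3(BJ)/def2-SVP in the gas phase. The next single point yields a 26.2 kcal/mol reaction energy in electronic energy between the separate, relaxed molecules of the two sides at M06-2X/def2-TZVP//B3LYP-D3(BJ)/def2-SVP in the gas phase. The last one yields a 26.3 kcal/mol reaction energy in electronic energy between the separate, relaxed molecules of the two sides at ωB97M-V/def2-TZVP//B3LYP-D3(BJ)/def2-SVP in the gas phase.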